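`O=[C:5](NCCC(C)C)[C@H:1]1[CH2:7][C@H:4]([CH2:8][NH:6][CH2:9]1)[CH2:2]N1CC(=O)N(c2ccccc2Cl)CC1(C)C`

The part that moves is the ring C1-C9-N6-C8-C4-C7, shown here in the whole molecule: `O=[C:5](NCCC(C)C)[C@H:1]1[CH2:7][C@H:4]([CH2:8][NH:6][CH2:9]1)[CH2:2]N1CC(=O)N(c2ccccc2Cl)CC1(C)C`. The motion is a piperidine ring passing out of its chair. Read the ring's substituents off the drawing: C1 carries the amide carbon C5, whose nitrogen holds an isopentyl tail; C4 carries the methylene C2, which leads to a piperazinone ring bearing a chlorophenyl group; and N6 holds H6. How do these groups stand at the start? C5 on C1 is axial, H6 on N6 is equatorial and C2 on C4 is axial in the starting chair. The source of the coordinates and energies is the neural network potential OrbMol v2.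

The forecaster, seeing only the drawing and the motion, judged the starting chair unusually strained: the arms on C1 and C4 flank C7, point the same way, press on each other across the ring and face the axial lone pair on N6. It took a plain piperidine as its yardstick, both for the way out of the chair and for the twist form beyond it, and it expected this ring to come in under both. Flattening at the barrier, it reasoned, would begin to splay the arms apart and release part of the clash early. The twist or boat end point would place them in more open, roughly sideways positions and recover most of the repulsion. Some of that gain was offset, it thought, because the folded chair probably enjoyed contact between the arms, with the amide hydrogen perhaps reaching toward N6 or the lactam oxygen, and with the chlorophenyl piperazinone and the isopentyl tail adding dispersion contact. Twisting would weaken this, and so the forecaster kept the end point above the start, though only by a little, and committed to a barrier under the yardstick.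

What did the calculation find? From the chair the ring passes to a boat-like form. How does the ring travel between them? At the top the total pucker of the ring comes to 0.55 Å; it is 0.57 Å in the chair and 0.71 Å in the boat-like form. And what happens at the nitrogen? In the chair the angle sum at N6 is about 335°, at the top 344°, in the boat-like form about 335°.

Now you can turn to the energies. Gas-phase electronic energy is meant, measured from the starting form, except where stated. The path crosses a saddle point 10.6 kcal/mol above the start in electronic energy, and the same climb carries a free energy barrier of 11.0 kcal/mol at 298 K (low modes treated after Grimme). The path was followed from a single starting conformer. The guess for the barrier in electronic energy, 8.5 kcal/mol, came out 2.1 kcal/mol too low. Where does the step finish? The step ends 4.5 kcal/mol above its start in electronic energy. On end minus start in electronic energy the forecaster gave 2.5 kcal/mol, which is 2.0 kcal/mol too low. The free energy of the step at 298 K comes to 4.8 kcal/mol. From its end point, the boat-like form faces a barrier of 6.1 kcal/mol in electronic energy for the way back. The potential imitates ωB97M-V with def2-TZVPD. Whether this chair is the lower of the two was not computed. The step stops short of the opposite chair, which was not computed.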